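Let us begin at the reactant end of the path, with the molecule drawn on the board as `O=C(C[C@@:4]1([Cl:9])[N:7]=[N:3]1)C(F)(F)F`. We read it from the left. A carbonyl group carries the trifluoromethyl group on one side and a methylene group on the other. That methylene group is joined to C4, and C4 is a ring atom. The ring has three members, C4, N7 and N3, with a double bond between N7 and N3. So C4 holds four bonds: to the methylene carbon, to Cl9, to N7 and to N3.

Now we write the whole step across the board: `O=C(C[C@@:4]1([Cl:9])[N:7]=[N:3]1)C(F)(F)F>>O=C(C[C:4][Cl:9])C(F)(F)F.[N:7]#[N:3]`. As drawn, from left to right, this step is a loss of dinitrogen from a diazirine to a carbene.

We go through the right-hand side atom by atom. Two bonds break, C4-N7 and C4-N3, and both of them are bonds of the ring. N7 and N3 end up as `N#N`, a molecule of its own. C4 keeps the methylene carbon and Cl9 as its two partners, which leaves `O=C(C[C]Cl)C(F)(F)F`. The carbonyl group and the trifluoromethyl group appear alike on both sides of the drawing.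

We want a scale for the walk along the path, and two conventions go up in the corner of the board. The level is B3LYP-D3(BJ)/def2-SVP in the gas phase and the energies are given in electronic energy, unless something else is named; a barrier is counted from the minimum at the reactant end of the path. The bond orders are of Wiberg's kind, in the IAO basis.

With those in place we put our eye on C4 and on its distances to N7 and N3. At 26% of the stretch of the path in which the bonds change the electronic energy at B3LYP-D3(BJ)/def2-SVP in the gas phase is 31.6 kcal/mol above the minimum at the reactant end of the path, with C4-N7 at 1.92 Å (bond order 0.65), C4-N3 at 1.63 Å (0.81).

We carry on along the same pair of bonds. Where does the transition state lie? The transition state comes at 38% of the stretch of the path in which the bonds change. How far have the bond changes come at that point? Judged by how far the bond changes have come at the transition state, 41% on average (under 40% early, over 60% late), the transition state is central; the per cent of the stretch says where it lies on the way, which is another measure. And how high does the transition state stand? The calculation gives a 34.1 kcal/mol barrier in electronic energy above the minimum at the reactant end of the path at B3LYP-D3(BJ)/def2-SVP in the gas phase. Beside that number we write a 35.1 kcal/mol barrier in electronic energy above the minimum at the reactant end of the path at ωB97M-V/def2-TZVP//B3LYP-D3(BJ)/def2-SVP in the gas phase. The path has a single stage.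

Now we turn again to C4 and to the two nitrogens, N7 and N3, on the other side of the transition state. At 97% of the stretch of the path in which the bonds change the electronic energy at B3LYP-D3(BJ)/def2-SVP in the gas phase is 19.2 kcal/mol above the minimum at the reactant end of the path, with C4-N7 at 2.72 Å (bond order 0.05), C4-N3 at 2.46 Å (0.08). At 97% of that stretch the path is not yet at its end: the energy there lies 7.1 kcal/mol above the minimum at the product end of the path. We find a reaction energy in electronic energy between the minima at the two ends of the path at B3LYP-D3(BJ)/def2-SVP in the gas phase that comes to 12.1 kcal/mol.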